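Start with what is drawn: `FC(F)(F)Oc1ccc([C:2]#[N+:6][S-:7])cc1.Cl[C:9]#[CH:4]>>FC(F)(F)Oc1ccc(-[c:2]2[n:6][s:7][cH:4][c:9]2Cl)cc1`. C2 carries the aryl ring, whose trifluoromethoxy group stands para to it, and N6 sits between C2 and S7. On the alkyne, C9 carries the chlorine and C4 the hydrogen. The step drawn here, read from left to right, is a 1,3-dipolar cycloaddition of a nitrile sulfide to an alkyne. Two bonds must form, C2-C9 and S7-C4. The product as drawn holds a five-membered ring with nitrogen and sulfur side by side.

What would someone holding only these drawings suppose about the cost of getting there? The forecaster reasoned that a nitrile sulfide would be a high-energy, short-lived dipole and that a small chlorinated alkyne would be an activated partner. It reasoned that the transition state should lie early and be reached easily. The forecaster argued that turning an unstable dipole and an alkyne into an aromatic heterocycle should release a great deal of energy. It thought the dipole would start high in energy, and it expected a very strongly downhill step.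

Before any number can be trusted, one has to know how it is counted. The level is ωB97M-V/def2-TZVP//B3LYP-D3(BJ)/def2-SVP in the gas phase and the energies are given in electronic energy, unless something else is named; a barrier is counted from the separated molecules. How high, then, is the saddle point? The calculation arrives at a 12.1 kcal/mol barrier in electronic energy above the separated molecules at ωB97M-V/def2-TZVP//B3LYP-D3(BJ)/def2-SVP in the gas phase. The blind forecast of 12.0 kcal/mol for the barrier in electronic energy above the separated molecules at ωB97M-V/def2-TZVP//B3LYP-D3(BJ)/def2-SVP in the gas phase was 0.1 kcal/mol too low, which counts as a hit.

Is one figure enough? The answer depends on where the count starts. The same saddle point also stands at a 17.6 kcal/mol barrier in electronic energy above the complex of the two partners at ωB97M-V/def2-TZVP//B3LYP-D3(BJ)/def2-SVP in the gas phase. How far apart do the two zeros lie at the geometry's own level? Counted from the complex of the two partners the barrier in electronic energy at B3LYP-D3(BJ)/def2-SVP in the gas phase is 7.1 kcal/mol higher than counted from the separated molecules. One caution: in a basis of this size each partner borrows the other's basis functions once the two are close, which lowers the complex and the transition state by a few kcal/mol against the separated molecules (basis-set superposition).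

A sceptic next asks whether the height depends on the method, with the structures left as they are. With the saddle point and the minima on both sides kept as optimised at B3LYP-D3(BJ)/def2-SVP, the barrier in electronic energy above the separated molecules in the gas phase comes to 8.3 kcal/mol at B3LYP-D3(BJ)/def2-SVP, 10.5 kcal/mol at B3LYP-D3(BJ)/def2-TZVP, 13.6 kcal/mol at ωB97X-D/6-311+G(d,p) and 12.1 kcal/mol at ωB97M-V/def2-TZVP. How large is each move away from the geometry's own level? Going from B3LYP-D3(BJ)/def2-SVP to B3LYP-D3(BJ)/def2-TZVP//B3LYP-D3(BJ)/def2-SVP, in electronic energy in the gas phase, raises the barrier, counted from the separated molecules, by 2.3 kcal/mol. Going from B3LYP-D3(BJ)/def2-SVP to ωB97X-D/6-311+G(d,p)//B3LYP-D3(BJ)/def2-SVP, in electronic energy in the gas phase, raises the barrier, counted from the separated molecules, by 5.3 kcal/mol.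

One question remains: where does the step lead? The path shows a -85.7 kcal/mol reaction energy in electronic energy between the minima at the two ends of the path at ωB97M-V/def2-TZVP//B3LYP-D3(BJ)/def2-SVP in the gas phase. It also shows a -77.3 kcal/mol reaction energy in electronic energy between the minima at the two ends of the path at B3LYP-D3(BJ)/def2-SVP in the gas phase. The molecules show a -91.3 kcal/mol reaction energy in electronic energy between the separate, relaxed molecules of the two sides at ωB97M-V/def2-TZVP//B3LYP-D3(BJ)/def2-SVP in the gas phase. The blind forecast of -76.0 kcal/mol for the reaction energy in electronic energy between the separate, relaxed molecules of the two sides at ωB97M-V/def2-TZVP//B3LYP-D3(BJ)/def2-SVP in the gas phase was 15.3 kcal/mol too high.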